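As drawn in `C[S-:6].C#C[CH2:8][N+:9](C)(C)C>>C#C[CH2:8][S:6]C.C[N:9](C)C`, C8 is a methylene carbon with an ethynyl group on one side and the positively charged N9, which bears three methyl groups, on the other. S6 bears one methyl group and the negative charge. Both products are neutral.

As drawn, from left to right, this step is a bimolecular nucleophilic substitution at an onium salt by an anion.

Partner A is `C[S-:6]`, which bears S6, and partner B is `C#C[CH2:8][N+:9](C)(C)C`, which bears C8 and N9. S6-C8 forms and C8-N9 breaks, and no other bond on either partner is touched. Throughout, by bond order is meant the Wiberg bond order in the IAO basis, at B3LYP-D3(BJ)/ma-def2-SVP (with p functions on hydrogen).

From these structures one would expect C8 to be open to attack, and the triple bond beside it should ease the passage through the transition state. The forecaster reasoned that a soft and polarizable sulfur should pair well with a soft carbon. The forecaster assumed a start from an ion pair bound by electrostatics, and it reasoned that some of that attraction must be given up to reach the geometry of attack. The forecaster judged the height of the barrier above that complex from this balance. The forecaster pictured both S6-C8 and C8-N9 as stretched at the transition state. The forecaster reasoned that the large sulfur would be held at a distance while the carbon-nitrogen bond would already be lengthening. It expected C8-N9 to be further along than S6-C8 at that point.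

What, then, does the saddle point look like? The optimised structure has 2.59 Å for S6-C8 and 2.08 Å for C8-N9 at the transition state. For comparison, the ends of the path have C8-N9 measuring 1.52 Å at the reactant end of the path and S6-C8 measuring 1.84 Å at the product end of the path. For the forming bond, the blind forecast of 2.50 Å for S6-C8 at the transition state came out 0.09 Å too short, which counts as a hit. The forecast of 2.10 Å for C8-N9 came out 0.02 Å too long, which counts as a hit. The attacking sulfur, the carbon and the departing nitrogen stand at an angle S6-C8-N9 of 166° at the transition state.

How far has each bond changed there? The same structure carries a bond order of 0.38 for S6-C8 at the transition state and a bond order of 0.39 for C8-N9. S6-C8 stands at 36% of its change in bond order, and C8-N9 stands at 59% of its change in bond order. On average the two forming and breaking bonds stand at 48% of their change in bond order, with a synchronicity of 0.76 at the transition state. This is a central transition state, and the path runs in one stage. On the relative progress of the two bonds, the blind forecast that C8-N9 would be further along than S6-C8 at the transition state has the numbers leaning in its favour: they put C8-N9 ahead, though not by enough on every measure for a firm call.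

Which pairing of frontier orbitals lies closer between the two partners? The gap from the HOMO of partner B to the LUMO of partner A at B3LYP-D3(BJ)/ma-def2-SVP (with p functions on hydrogen), 8.9 eV, is larger than the gap from the HOMO of partner A to the LUMO of partner B at B3LYP-D3(BJ)/ma-def2-SVP (with p functions on hydrogen), 4.4 eV.

How high is the barrier? What follows is electronic energy at ωB97M-V/def2-TZVP on geometries from B3LYP-D3(BJ)/ma-def2-SVP (with p functions on hydrogen) in a conductor-like polarizable continuum model of acetonitrile, with each barrier counted from the complex of the two partners, wherever nothing else is named; the geometries were optimised in that medium too. The climb comes out as a 27.7 kcal/mol barrier at ωB97M-V/def2-TZVP//B3LYP-D3(BJ)/ma-def2-SVP (with p functions on hydrogen) in a conductor-like polarizable continuum model of acetonitrile, in electronic energy, above the complex of the two partners. On that height, the blind forecast of 15.0 kcal/mol for the barrier in electronic energy above the complex of the two partners at ωB97M-V/def2-TZVP//B3LYP-D3(BJ)/ma-def2-SVP (with p functions on hydrogen) in a conductor-like polarizable continuum model of acetonitrile came out 12.7 kcal/mol too low.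

What does it cost, in electronic energy, to bend each partner into shape? The electronic distortion energy of partner B at B3LYP-D3(BJ)/ma-def2-SVP (with p functions on hydrogen) in a conductor-like polarizable continuum model of acetonitrile, 29.0 kcal/mol, is larger than that of partner A, 0.2 kcal/mol. Opposing that cost stands an electronic interaction energy of -15.2 kcal/mol between the two distorted partners at the transition state at B3LYP-D3(BJ)/ma-def2-SVP (with p functions on hydrogen) in a conductor-like polarizable continuum model of acetonitrile.

At the end of the path comes a reaction energy of -12.7 kcal/mol at ωB97M-V/def2-TZVP//B3LYP-D3(BJ)/ma-def2-SVP (with p functions on hydrogen) in a conductor-like polarizable continuum model of acetonitrile, in electronic energy, between the minima at the two ends of the path.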